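`CCOC(=O)[C:7](/[CH:4]=[N:8]/C)=[N+:2]=[N-:3]`

The diazo carbon C7 bears the ethyl ester group, and its other neighbour is C4, a carbon with one hydrogen. C4 is joined by a double bond to the imine nitrogen N8, which carries a methyl group. On the far side of C7 stand the two diazo nitrogens, N2 and then the terminal N3. The open chain therefore runs N3, N2, C7, C4, N8, with a nitrogen at each end. The step as drawn is `CCOC(=O)[C:7](/[CH:4]=[N:8]/C)=[N+:2]=[N-:3]>>CCOC(=O)[c:7]1[cH:4][n:8](C)[n:3][n:2]1`. As drawn, from left to right, this step is a ring closure of an alpha-diazoimine to a 1,2,3-triazole. The two chain ends meet, so N8-N3 is the new bond that closes the ring. N8-C4 and C7-N2 drop to single bonds, and C4-C7 gains double-bond character. The product is a five-membered ring with the ester group on C7 and the methyl group on N8.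

The saddle point and the minima on both sides were optimised at B3LYP-D3(BJ)/def2-SVP, and every other level here is a single point on those structures. How high is the saddle point of this ring closure? What is the energy of the ring relative to the open chain? How far does each number differ from level to level? What follows is electronic energy at B3LYP-D3(BJ)/def2-SVP in the gas phase wherever nothing else is named, with each barrier counted from the reactant at its lowest located minimum.

The reference is B3LYP-D3(BJ)/def2-SVP, where the structures were found. The ring closure costs a barrier of 7.5 kcal/mol in electronic energy above the reactant at its lowest located minimum at B3LYP-D3(BJ)/def2-SVP in the gas phase. The whole step carries a reaction energy in electronic energy between the separate, relaxed molecules of the two sides at B3LYP-D3(BJ)/def2-SVP in the gas phase that comes to -17.3 kcal/mol.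

The single points come next, each on the same structures. The ring closure comes with a barrier of 7.4 kcal/mol in electronic energy above the reactant at its lowest located minimum at B3LYP/6-31G(d)//B3LYP-D3(BJ)/def2-SVP in the gas phase. The whole step carries a reaction energy in electronic energy between the separate, relaxed molecules of the two sides at B3LYP/6-31G(d)//B3LYP-D3(BJ)/def2-SVP in the gas phase that comes to -17.8 kcal/mol. Set against B3LYP-D3(BJ)/def2-SVP, B3LYP/6-31G(d)//B3LYP-D3(BJ)/def2-SVP moves the barrier, counted from the reactant at its lowest located minimum, by 0.1 kcal/mol, which counts as about the same, both in electronic energy in the gas phase.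

The second single point brings another pair of numbers. The saddle point now stands at a barrier of 7.6 kcal/mol in electronic energy above the reactant at its lowest located minimum at PBE0-D3(BJ)/def2-SVP//B3LYP-D3(BJ)/def2-SVP in the gas phase. For the step as a whole the calculation has a reaction energy in electronic energy between the separate, relaxed molecules of the two sides at PBE0-D3(BJ)/def2-SVP//B3LYP-D3(BJ)/def2-SVP in the gas phase that comes to -23.1 kcal/mol. Set against B3LYP-D3(BJ)/def2-SVP, PBE0-D3(BJ)/def2-SVP//B3LYP-D3(BJ)/def2-SVP moves the barrier, counted from the reactant at its lowest located minimum, by 0.2 kcal/mol, which counts as about the same, both in electronic energy in the gas phase.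

The third single point changes the basis set. The ring closure here requires a barrier of 8.4 kcal/mol in electronic energy above the reactant at its lowest located minimum at PBE0-D3(BJ)/def2-TZVP//B3LYP-D3(BJ)/def2-SVP in the gas phase. The two sides of the step are linked by a reaction energy in electronic energy between the separate, relaxed molecules of the two sides at PBE0-D3(BJ)/def2-TZVP//B3LYP-D3(BJ)/def2-SVP in the gas phase that comes to -22.1 kcal/mol. Set against B3LYP-D3(BJ)/def2-SVP, PBE0-D3(BJ)/def2-TZVP//B3LYP-D3(BJ)/def2-SVP moves the barrier, counted from the reactant at its lowest located minimum, by 0.9 kcal/mol, which counts as about the same, both in electronic energy in the gas phase.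

The fourth single point takes up a different method. The saddle point is assigned a barrier of 10.7 kcal/mol in electronic energy above the reactant at its lowest located minimum at M06-2X/6-31G(d)//B3LYP-D3(BJ)/def2-SVP in the gas phase. The whole step comes with a reaction energy in electronic energy between the separate, relaxed molecules of the two sides at M06-2X/6-31G(d)//B3LYP-D3(BJ)/def2-SVP in the gas phase that comes to -22.0 kcal/mol. Set against B3LYP-D3(BJ)/def2-SVP, M06-2X/6-31G(d)//B3LYP-D3(BJ)/def2-SVP raises the barrier, counted from the reactant at its lowest located minimum, by 3.2 kcal/mol, both in electronic energy in the gas phase.

One single point remains. The ring closure here meets a barrier of 9.7 kcal/mol in electronic energy above the reactant at its lowest located minimum at ωB97M-V/def2-TZVP//B3LYP-D3(BJ)/def2-SVP in the gas phase. The whole step carries a reaction energy in electronic energy between the separate, relaxed molecules of the two sides at ωB97M-V/def2-TZVP//B3LYP-D3(BJ)/def2-SVP in the gas phase that comes to -21.6 kcal/mol. Set against B3LYP-D3(BJ)/def2-SVP, ωB97M-V/def2-TZVP//B3LYP-D3(BJ)/def2-SVP raises the barrier, counted from the reactant at its lowest located minimum, by 2.3 kcal/mol, both in electronic energy in the gas phase.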